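Bonds to make and break, read off `c1cc[c:4]([O:9][C:3](c2ccco2)=[S:1])cc1>>c1cc[c:4]([S:1][C:3](c2ccco2)=[O:9])cc1`: C4-S1 forms, C4-O9 breaks. The step drawn here, read from left to right, is a 1,3 shift of an aryl group from oxygen to sulfur in O-aryl thiono compounds. The reactant is a thiono ester. C3 is the carbon at its centre: it carries S1 through a double bond, O9 through a single bond, and a furan ring, a five-membered ring attached through the carbon next to its ring oxygen. O9 bridges C3 and C4. C4 is the ipso carbon of an unsubstituted phenyl ring, and its one bond outside that six-membered ring is the one to O9. The ring positions on either side of C4 carry hydrogen. S1 is a terminal atom, bonded to C3 alone. The product is a thioester, with S1 now bridging C3 and C4. C3-S1 drops to a single bond and O9-C3 rises to a double bond, which leaves O9 as a terminal carbonyl oxygen bonded to C3 alone. On geometries from B3LYP-D3(BJ)/def2-SVP throughout: electronic energies in the gas phase, with barriers from the reactant at its lowest located minimum. This step's barrier is 42.1 kcal/mol at B3LYP/def2-SVP and 41.9 kcal/mol at B3LYP-D3(BJ)/def2-SVP: it moves by -0.2 kcal/mol. Computed alike, 253 steps of its class show a median move of -0.2 kcal/mol; eight of ten of those steps lie between -0.5 kcal/mol and +0.3 kcal/mol: this step lies inside that span. The class's median move, -0.2 kcal/mol, is slight, and the allowance is what counts; take what B3LYP/def2-SVP gives for the barrier of a next step computed alike, add the class's median, and the result estimates the B3LYP-D3(BJ)/def2-SVP barrier within an allowance of 0.5 kcal/mol: the sum lay that near in eight of ten or more of the steps counted. If nothing is added, this step's barrier at B3LYP/def2-SVP is 0.2 kcal/mol off the one at B3LYP-D3(BJ)/def2-SVP; counting the median in, the sum is 41.9 kcal/mol, the distance 0.0 kcal/mol: within the allowance. This step is itself among the 253 steps counted.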